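`[CH2:4]=[S+:9][O-:2].C[C:6](C)=[CH:8]c1ccncc1>>C[C:6]1(C)[CH2:4][S:9][O:2][C@H:8]1c1ccncc1`

`[CH2:4]=[S+:9][O-:2].C[C:6](C)=[CH:8]C(F)(F)F>>C[C:6]1(C)[CH2:4][S:9][O:2][C@H:8]1C(F)(F)F`

Taken from left to right as drawn, the one reaction is a 1,3-dipolar cycloaddition of a sulfine (a thiocarbonyl oxide) to an alkene and so is the other.

Common to the 4-pyridyl member and the trifluoromethyl member, noted once for later: the left-hand side has the sulfine `[CH2:4]=[S+:9][O-:2]`, with methylene carbon C4, middle sulfur S9 and end oxygen O2. Beside it stands an alkene with its double bond between C6 and C8. C6 carries two methyl groups; C8 carries one hydrogen and the group that varies.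

The right-hand side is one neutral molecule, a saturated five-membered ring that runs C4, S9, O2, C8, C6 and back to C4. Two bonds form: C4-C6 and O2-C8. No pair of atoms joined on the left comes apart. C4-S9 drops to a single bond, and C6-C8 drops to a single bond. The formal charges on S9 and O2 are gone.

The one change between the members is the group on C8. The 4-pyridyl member has a pyridine ring there, joined through the carbon opposite its nitrogen; the trifluoromethyl member has a carbon bearing three fluorines. On both sides the group sits directly on C8, an atom whose bonds change: on the left an alkene carbon, on the right the ring carbon bonded to O2 and C6.

Neither the kind of energy nor the medium changes: each number is an electronic reaction energy in the gas phase; at neither level is a structure relaxed again: reactants and products stand as optimised at B3LYP-D3(BJ)/def2-SVP; one definition serves both members: right-hand side less left-hand side, taken between the separate, relaxed molecules of the two sides; lower means more negative or less positive, and a lower member is named only where the two differ by more than 1.0 kcal/mol.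

The 4-pyridyl member has a reaction energy of -36.2 kcal/mol at M06-2X/def2-TZVP, the trifluoromethyl member one of -34.9 kcal/mol; the two differ by 1.3 kcal/mol, with the 4-pyridyl member the lower.

The 4-pyridyl member's reaction energy at ωB97M-V/def2-TZVP amounts to -35.6 kcal/mol, the trifluoromethyl member's to -33.4 kcal/mol; the two differ by 2.2 kcal/mol, with the 4-pyridyl member the lower.

Subtracting the 4-pyridyl member's reaction energy from the trifluoromethyl member's gives the energy of a formal exchange: the trifluoromethyl member's reaction forwards, the 4-pyridyl member's backwards.

From M06-2X/def2-TZVP to ωB97M-V/def2-TZVP, +0.6 kcal/mol is the shift of the 4-pyridyl member's reaction energy and +1.5 kcal/mol that of the trifluoromethyl member's: the difference goes from +1.3 kcal/mol to +2.2 kcal/mol, a change of 0.9 kcal/mol.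

From 376 reactions of this class 480 pairs were formed and counted: signs aside, the median is 0.6 kcal/mol for a reaction energy's shift and 0.3 kcal/mol for a difference's change, and 0.7 kcal/mol bounds the change in eight pairs out of ten; ranking is possible at M06-2X/def2-TZVP for 354 pairs: at ωB97M-V/def2-TZVP the ranking comes out the same in 334, opposite in none, too close to call in 20; that count includes this pair.

Looking ahead to the next pair of this class, estimate the difference at ωB97M-V/def2-TZVP by the one at M06-2X/def2-TZVP; eight times out of ten the two lie within 0.7 kcal/mol; the lower member stays the lower in 334 of 354 pairs that can be ranked; the 0.3 kcal/mol of a difference compares with 0.6 kcal/mol for a reaction energy on its own: at least double; the counts compare one setting with the other and give no verdict on either level.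

This pair: a change of 0.9 kcal/mol in the difference, outside the 0.7 kcal/mol that covers eight pairs in ten; and the 4-pyridyl member keeps the lower reaction energy from M06-2X/def2-TZVP to ωB97M-V/def2-TZVP.

How often such an estimate holds was counted on some computed cases of the class; for further cases it may hold less often.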